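What has to change in `[H]/N=[C:3](/[CH:1]=[N:8]/C)[N:4](C)N` for it to become `C[N:8]([CH:1]=[C:3]=N)[N:4](C)N`? Read off the drawn structures: a new bond N4-N8 forms, and the bond N4-C3 breaks. The hydrazine nitrogen N4, carrying its methyl and amino groups, leaves the amidine carbon C3 and ends up on the imine nitrogen N8. In the same step C3-C1 rises to a double bond and C1-N8 drops to a single bond, so the product holds a cumulated chain running from C1 through C3 to the terminal nitrogen. At the saddle point the reacting atoms N4, C3, C1 and N8 form a ring of four atoms.

A sceptic asks what a barrier for such a shift is worth before knowing how it was obtained. The saddle point and the minima on both sides were optimised at B3LYP-D3(BJ)/def2-SVP; any other level enters as a single point on those structures. The convention has to be fixed next: what follows is electronic energy at B3LYP-D3(BJ)/def2-SVP in the gas phase wherever nothing else is named, with each barrier counted from the minimum at the reactant end of the path.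

Which part of the number belongs to the dispersion term? In the calculation, at B3LYP-D3(BJ)/def2-SVP, in electronic energy, the D3(BJ) dispersion term lowers the barrier, counted from the minimum at the reactant end of the path, by 1.9 kcal/mol.

What does a change of both functional and basis set do to the same saddle point? Here the computed result is that going from B3LYP-D3(BJ)/def2-SVP to M06-2X/def2-TZVP//B3LYP-D3(BJ)/def2-SVP, in electronic energy in the gas phase, raises the barrier, counted from the minimum at the reactant end of the path, by 3.1 kcal/mol.

With the shifts known, how high is the climb itself at each level? For this step, with the saddle point and the minima on both sides kept as optimised at B3LYP-D3(BJ)/def2-SVP, the barrier in electronic energy above the minimum at the reactant end of the path in the gas phase comes to 83.7 kcal/mol at B3LYP-D3(BJ)/def2-SVP, 85.7 kcal/mol at B3LYP/def2-SVP and 86.8 kcal/mol at M06-2X/def2-TZVP.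

And where does the product lie relative to the reactant? The geometry's own level yields a 38.0 kcal/mol reaction energy in electronic energy between the minima at the two ends of the path at B3LYP-D3(BJ)/def2-SVP in the gas phase. Taking the dispersion term away leaves a 39.3 kcal/mol reaction energy in electronic energy between the minima at the two ends of the path at B3LYP/def2-SVP//B3LYP-D3(BJ)/def2-SVP in the gas phase. The remaining single point comes out as a 37.4 kcal/mol reaction energy in electronic energy between the minima at the two ends of the path at M06-2X/def2-TZVP//B3LYP-D3(BJ)/def2-SVP in the gas phase.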